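Looking at `CC[CH:3]=[C:6]=O.ClC=[C:5]=[O:2]>>CC[C@H:3]1[C:6](=O)[O:2]/[C:5]1=C/Cl`, do I read it right that C3-C5 and C6-O2 have to be made, and which bonds have to be broken? The step drawn here, read from left to right, is a [2+2] cycloaddition of two ketenes to a 4-alkylidene beta-lactone (the diketene type). Both bonds are new on the product side, and each joins one molecule to the other: C3-C5 links two carbons, C6-O2 links a carbon and an oxygen. No bond has to be broken outright: C3-C6 drops to a single bond, and C5-O2 drops to a single bond. On the left stand ethylketene, `CC[CH:3]=[C:6]=O`, which holds C3 and C6, and chloroketene, `[O:2]=[C:5]=CCl`, which holds C5 and O2. On the right stands one molecule, `CC[C@H:3]1[C:6](=O)[O:2]/[C:5]1=C/Cl`, with a four-membered ring. In it C3 is a stereocentre carrying the ethyl group and one hydrogen, C6 is the carbonyl carbon of the lactone, and C5 carries an exocyclic double bond to the carbon that bears the chlorine. One set of geometries, optimised at B3LYP-D3(BJ)/def2-SVP, serves both levels; the energies are electronic, in the gas phase; a reaction energy is the difference between the separate, relaxed molecules of the two sides. This step's reaction energy reads -36.1 kcal/mol at M06-2X/def2-TZVP and -37.6 kcal/mol at ωB97M-V/def2-TZVP: a shift of -1.5 kcal/mol. Over 134 counted steps of this class, the shift has a median of -1.9 kcal/mol, eight of ten from -2.5 kcal/mol to -1.3 kcal/mol; not among those counted, this step lies inside that span. For a further step in this class, the class's rule gives its reaction energy at ωB97M-V/def2-TZVP as the one at M06-2X/def2-TZVP less 1.9 kcal/mol, give or take 0.6 kcal/mol, that span's farthest reach from its median; the margin tells how well the one level can stand in for the other in this class, not how accurate either is. This step by the rule: -36.1 kcal/mol less 1.9 kcal/mol comes to -38.0 kcal/mol, against -37.6 kcal/mol at ωB97M-V/def2-TZVP; the difference, 0.4 kcal/mol, is inside the margin.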